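The bonds to be made and broken are read from the reaction as drawn: `C=C/[CH:1]=[N+:6](/C)[O-:9].N#CC[C:7]#[CH:5]>>C=C[C@H:1]1[N:6](C)[O:9][C:7](CC#N)=[CH:5]1`. As drawn, from left to right, this step is a 1,3-dipolar cycloaddition of a nitrone to an alkyne. C1-C5 is a new bond that joins the nitrone carbon to the terminal alkyne carbon, and O9-C7 is a new bond that joins the nitrone oxygen to the internal alkyne carbon; no pair of bonded atoms is parted outright. On the left, the nitrone has a formal positive charge on N6 and a formal negative charge on O9. N6 also bears a methyl group, and C1, double-bonded to N6, bears a hydrogen and a vinyl group. In the alkyne, C5 bears a hydrogen, and C7 bears a cyanomethyl group, in which a methylene links the triple bond to the cyano group. On the right stands a single product with a five-membered ring, running C1, N6, O9, C7, C5 and back to C1, and with no formal charges. C1-N6 drops to a single bond, and C5-C7, a triple bond in the alkyne, is a double bond in the ring. C1 bears four different substituents in the product, which is drawn with one defined configuration at that centre. A reaction energy is the difference between the separate, relaxed molecules of the two sides; the two levels differ in how the energy is computed, not in the structures: the geometries are those of B3LYP-D3(BJ)/def2-SVP; electronic energies in the gas phase are used throughout. This step's reaction energy is -46.0 kcal/mol at M06-2X/def2-TZVP and -49.4 kcal/mol at ωB97M-V/def2-TZVP, a shift of -3.4 kcal/mol. Among the 416 steps counted for this class, the median shift is -2.8 kcal/mol and eight of ten fall between -3.7 kcal/mol and -1.9 kcal/mol; this step is among those counted and lies inside that span. With a further step of this class in hand, the reaction energy at ωB97M-V/def2-TZVP is estimated as the one at M06-2X/def2-TZVP less 2.8 kcal/mol, allowing 0.9 kcal/mol (how far that span reaches from its median); what the margin covers is the shift's spread among the counted steps, not the error of either level. For this step the rule yields -46.0 kcal/mol less 2.8 kcal/mol, that is -48.8 kcal/mol; the calculation at ωB97M-V/def2-TZVP has -49.4 kcal/mol; the difference, 0.6 kcal/mol, is inside the margin.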